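The bonds to be broken in `COC(=O)CC[C@@:1]1([N:2](C)C)[N:4]=[N:3]1>>COC(=O)CC[C:1][N:2](C)C.[N:4]#[N:3]` are C1-N4 and C1-N3, the two links that tie the carbon C1 to the nitrogen pair N3 and N4. The step drawn here, read from left to right, is a loss of dinitrogen from a diazirine to a carbene. In the reactant `COC(=O)CC[C:1]1([N:2](C)C)[N:4]=[N:3]1`, the atoms C1, N3 and N4 make up a three-membered ring, and N3 and N4 are joined to each other by a double bond inside that ring. C1 is the one carbon of the ring and carries no hydrogen: its four bonds go to N3, N4, N2 and a methylene carbon of a side chain. Neither N3 nor N4 bears any substituent. N2 is the nitrogen of a dimethylamino group, which stands directly on the reacting carbon; N2 carries two methyl groups and no hydrogen. The side chain runs from C1 through two methylene groups to a methyl ester. The ester group thus stands two methylene groups away from C1, and the drawn structures show its carbonyl group and its methoxy group unchanged on both sides of the arrow. The reacting carbon therefore bears one nitrogen substituent and one carbon substituent, and the reactant carries no formal charge.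

One molecule becomes two. The smaller product, `[N:4]#[N:3]`, consists of N3 and N4 alone, and in it N4-N3 rises to a triple bond. The other product, `COC(=O)CC[C:1][N:2](C)C`, keeps every remaining atom of the reactant. In it C1 has just two neighbours, N2 and the methylene carbon of the side chain, and still carries no hydrogen. C1-N2 is drawn as a single bond on both sides of the arrow. Two bonds break and none forms: no pair of atoms that stood apart in the reactant is joined in the products. Both breaking bonds end at C1, and with them the three-membered ring is gone.

How far a bond has come means the share that it has made of its change in Wiberg bond order between the path's two ends; energies are electronic, at B3LYP-D3(BJ)/def2-SVP, in the gas phase, counted from the minimum at the reactant end of the path. 16.7 kcal/mol is the barrier, -18.4 kcal/mol the reaction energy. The saddle point has C1-N4 at 1.96 Å (bond order 0.54) and C1-N3 at 1.65 Å (bond order 0.76). At the saddle point the two breaking bonds have come 30% of their way on the mean; its class, 54 steps computed alike, has a median of 37%, with eight of ten from 31% to 42%: this step lies at the lower edge of that span, within a point of its end. Halved at the median of their reaction energies, +2.2 kcal/mol, these steps show a median of 35% at the saddle points of the half with the lower reaction energies and of 41% in the other half: in this class the bonds have come less far at the saddle points of the steps with the lower reaction energies; this step is of the half with the lower reaction energies. Three classes, computed alike and ordered by their median reaction energies, each with that median and, behind it, the median of how far the bonds have come at its saddle points: a gas-phase four-centre addition of a single alcohol molecule across the two carbons of a ketene, 30 steps: -38.7 kcal/mol, 46%; a Chapman rearrangement, 126 steps: -18.7 kcal/mol, 46%; this step's class, 54 steps: +2.2 kcal/mol, 37%. In this step's class the bonds have come within 6 points of the class's median in eight of ten or more of the steps: so much to allow for on a next step of the class; less far the lower that next step's reaction energy. At the more reliable ωB97M-V/def2-TZVP the median reaction energy for this step's class would be about -3 kcal/mol in place of +2.2 kcal/mol, so over half of the steps counted for it are downhill, not uphill.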